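Here is the drawing: `[CH2:5]=[N+:9]=[N-:8].CCC[C:7]1=[CH:3]CCC1>>CCC[C@:7]12CCC[C@H:3]1[CH2:5][N:9]=[N:8]2`. On the alkene, C7 carries the propyl chain and has no hydrogen on it, while C3 carries one hydrogen, and both atoms belong to a five-membered carbon ring. On the other partner, the methylene end C5 stands on the central nitrogen N9, and N8 is the terminal nitrogen with no group on it. As drawn, C5-C3 forms and N8-C7 forms, so the terminal nitrogen ends up on the carbon with the propyl chain. C3-C7 drops to a single bond, and C5-N9 drops to a single bond. The product has a new five-membered ring that holds both nitrogens and is fused to the carbon ring.

As drawn, from left to right, this step is a 1,3-dipolar cycloaddition of a diazo compound to an alkene.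

What should a chemist read as the height of this step? How far does that height shift from one kind of energy to the next? From where does the count start?

The setting, unless another is named: electronic energy, ωB97M-V/def2-TZVP//B3LYP-D3(BJ)/def2-SVP, the gas phase, with a barrier measured from the separated molecules. On that footing the step faces a 17.7 kcal/mol barrier in electronic energy above the separated molecules at ωB97M-V/def2-TZVP//B3LYP-D3(BJ)/def2-SVP in the gas phase.

Now I go through the energies one at a time. Zero-point energy is the vibrational energy that a molecule keeps even at the bottom of its potential well. With that term included, the step faces a 19.4 kcal/mol barrier in electronic energy with zero-point energy above the separated molecules at ωB97M-V/def2-TZVP//B3LYP-D3(BJ)/def2-SVP in the gas phase. Enthalpy is the next stop, and there the step shows an 18.6 kcal/mol barrier in enthalpy above the separated molecules at ωB97M-V/def2-TZVP//B3LYP-D3(BJ)/def2-SVP in the gas phase. Free energy comes after that, with a 31.3 kcal/mol barrier in free energy (harmonic, 1 atm) above the separated molecules at ωB97M-V/def2-TZVP//B3LYP-D3(BJ)/def2-SVP in the gas phase. A different treatment of the low modes gives a 31.4 kcal/mol barrier in free energy (low modes after Grimme, 1 atm) above the separated molecules at ωB97M-V/def2-TZVP//B3LYP-D3(BJ)/def2-SVP in the gas phase. Changing the standard state brings a 29.4 kcal/mol barrier in free energy (harmonic, 1 M) above the separated molecules at ωB97M-V/def2-TZVP//B3LYP-D3(BJ)/def2-SVP in the gas phase. Both of those changes at once give a 29.5 kcal/mol barrier in free energy (low modes after Grimme, 1 M) above the separated molecules at ωB97M-V/def2-TZVP//B3LYP-D3(BJ)/def2-SVP in the gas phase.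

All of these share one zero, the separated molecules. The two partners can also sit together as a complex, the minimum at the reactant end of the path, and that minimum is a starting point of its own. From there the step shows a 21.4 kcal/mol barrier in electronic energy above the complex of the two partners at ωB97M-V/def2-TZVP//B3LYP-D3(BJ)/def2-SVP in the gas phase. In free energy the same start gives a 25.7 kcal/mol barrier in free energy (harmonic, 1 M) above the complex of the two partners at ωB97M-V/def2-TZVP//B3LYP-D3(BJ)/def2-SVP in the gas phase.

How far apart do the two zeros lie? Counted from the complex of the two partners the barrier in electronic energy at B3LYP-D3(BJ)/def2-SVP in the gas phase is 4.9 kcal/mol higher than counted from the separated molecules. The depth of the complex is no sharp number here: in a double-zeta basis close partners borrow each other's basis functions, and that lowers both the complex and the transition state by a few kcal/mol against the separated molecules.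

Where does the step lead? The step has a reaction energy that comes to -30.1 kcal/mol in electronic energy between the minima at the two ends of the path at B3LYP-D3(BJ)/def2-SVP in the gas phase. The step has a reaction energy that comes to -37.0 kcal/mol in electronic energy between the minima at the two ends of the path at ωB97M-V/def2-TZVP//B3LYP-D3(BJ)/def2-SVP in the gas phase.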